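`CS[C:7](=[S:4])[O:6][C@H:1](C(C)=O)[CH2:8]c1ccccc1>>CS[C:7]([SH:4])=[O:6].CC(=O)/[CH:1]=[CH:8]\c1ccccc1`

`CS[C:7](=[S:4])[O:6][C@H:1](C(C)=O)[CH2:8]C(C)C>>CS[C:7]([SH:4])=[O:6].CC(=O)/[CH:1]=[CH:8]\C(C)C`

The two reactions drawn here belong to one class: read from left to right, each is a Chugaev elimination.

Same in the phenyl member and the isopropyl member: the whole reacting core. Each reactant is a methyl xanthate, with a methylthio group on the thiocarbonyl carbon C7, which is double-bonded to S4 and single-bonded to O6. O6 sits on C1, a stereocentre that also carries one hydrogen and an acetyl group. C8 is a methylene carbon bonded to C1, and H8 is one of its two hydrogens.

Bond changes, identical in both: H8-S4 forms, H8-C8 breaks, C1-O6 breaks. C8-C1 rises to a double bond, O6-C7 rises to a double bond, and C7-S4 drops to a single bond. At the transition state the reacting atoms form a ring of six atoms: H8, S4, C7, O6, C1 and C8.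

The one group that changes is the remaining substituent on C8: a phenyl ring in the phenyl member, an isopropyl group in the isopropyl member. It stands directly on C8, one of the reacting atoms.

Each reaction gives two products. One is common to both: C7 with its methylthio group, a double bond to O6, and S4 now carrying the former H8. The other is an enone with the double bond between C1 and C8, the acetyl group on C1 and the changed group on C8, drawn cis.

The two barriers have the same kind of zero: the reactant at its lowest located minimum; both kinds of energy rest on the geometries computed at B3LYP-D3(BJ)/def2-SVP, and the harmonic frequencies are computed there too; a gap is called only where it is larger than 1.0 kcal/mol; the barriers are given at B3LYP-D3(BJ)/def2-SVP, in the gas phase, all of them; for the free energies every molecule counts as an ideal gas at 1 atm and 298.15 K.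

In electronic energy, the phenyl member has a barrier of 43.2 kcal/mol and the isopropyl member one of 36.4 kcal/mol; the isopropyl member's is the lower by 6.8 kcal/mol.

The barriers in free energy are 38.7 kcal/mol for the phenyl member and 34.1 kcal/mol for the isopropyl member; the isopropyl member's is the lower by 4.6 kcal/mol.

With the change of the kind of energy the phenyl member's barrier moves by -4.5 kcal/mol and the isopropyl member's by -2.3 kcal/mol; the isopropyl member's barrier less the phenyl member's makes a gap of -6.8 kcal/mol before the change and of -4.6 kcal/mol after, a move of 2.2 kcal/mol.

Over 75 counted pairs, made of 92 reactions of this class, by size, the median move is 5.2 kcal/mol for a barrier and 0.6 kcal/mol for a gap, and eight gaps of ten move by 1.2 kcal/mol or less; of the 56 pairs whose gap is called in electronic energy, the order in free energy is the same in 46, the reverse in none and too close to call in 10; this pair is among those counted.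

When a further pair of the class is taken up, the gap in electronic energy carries over to free energy as it is, within 1.2 kcal/mol in eight cases of ten; the barriers themselves move at least twice as far: 5.2 kcal/mol in the median against 0.6 kcal/mol; these numbers are on the change of the kind of energy alone, not on how true the harmonic treatment is.

With 2.2 kcal/mol, the move of this pair's gap lies beyond the allowance of 1.2 kcal/mol; the order of the two holds, with the isopropyl member the lower in electronic energy as in free energy.

How often such an estimate holds was counted on some computed cases of the class; for further cases it may hold less often.

On the same geometries the more reliable ωB97M-V/def2-TZVP gives electronic barriers of 51.0 kcal/mol for the phenyl member and 44.3 kcal/mol for the isopropyl member.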